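Question: for the cleavage `C[N:7]1[C:3](=O)[CH2:1][C@H:9]1c1cccc(Cl)c1>>C[N:7]=[C:3]=O.Clc1cccc([CH:9]=[CH2:1])c1`, how high is the barrier, and how does the number differ among the levels applied to one set of optimised structures?

Answer. The reactant `C[N:7]1[C:3](=O)[CH2:1][C@H:9]1c1cccc(Cl)c1` holds a four-membered ring made of N7, C3, C1 and C9. N7 bears a methyl group. C3 is a carbonyl carbon, bonded to N7 on one side and to the methylene carbon C1 on the other. C9 carries one hydrogen and the chlorophenyl ring, with the chlorine in the meta position, and it is bonded to both C1 and N7. The products are `C[N:7]=[C:3]=O` and `[CH2:1]=[CH:9]c1cccc(Cl)c1`. To reach them, C1-C3 breaks and C9-N7 breaks. C1-C9 rises to a double bond, which gives the vinyl group on the aryl ring. N7-C3 rises to a double bond, which places C3 between two double bonds, one to nitrogen and one to oxygen. Two ring bonds that lie opposite each other are given up, and the two ring bonds between them remain, one in each fragment.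

What does it cost to reach the saddle point of this step? As a convention for what comes next, barriers are counted from the reactant at its lowest located minimum; unless something else is named they are given in electronic energy, in the gas phase, at B3LYP-D3(BJ)/def2-SVP. At the geometry's own level the cleavage has a barrier in electronic energy above the reactant at its lowest located minimum at B3LYP-D3(BJ)/def2-SVP in the gas phase that comes to 49.3 kcal/mol. The separated products lie at a 17.7 kcal/mol reaction energy in electronic energy between the separate, relaxed molecules of the two sides at B3LYP-D3(BJ)/def2-SVP in the gas phase.

What do the other two levels give? The other basis set comes next: going from B3LYP-D3(BJ)/def2-SVP to B3LYP-D3(BJ)/def2-TZVP//B3LYP-D3(BJ)/def2-SVP, in electronic energy in the gas phase, lowers the barrier, counted from the reactant at its lowest located minimum, by 4.7 kcal/mol. The result is a barrier in electronic energy above the reactant at its lowest located minimum at B3LYP-D3(BJ)/def2-TZVP//B3LYP-D3(BJ)/def2-SVP in the gas phase that comes to 44.6 kcal/mol, and for the two sides of the equation this level has an 11.3 kcal/mol reaction energy in electronic energy between the separate, relaxed molecules of the two sides at B3LYP-D3(BJ)/def2-TZVP//B3LYP-D3(BJ)/def2-SVP in the gas phase.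

Then the remaining level: going from B3LYP-D3(BJ)/def2-SVP to ωB97X-D/6-311+G(d,p)//B3LYP-D3(BJ)/def2-SVP, in electronic energy in the gas phase, raises the barrier, counted from the reactant at its lowest located minimum, by 5.5 kcal/mol. Here the step has a barrier in electronic energy above the reactant at its lowest located minimum at ωB97X-D/6-311+G(d,p)//B3LYP-D3(BJ)/def2-SVP in the gas phase that comes to 54.9 kcal/mol. The products then stand at a 20.4 kcal/mol reaction energy in electronic energy between the separate, relaxed molecules of the two sides at ωB97X-D/6-311+G(d,p)//B3LYP-D3(BJ)/def2-SVP in the gas phase.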